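`CC/[CH:1]=[N+:5](/C)[CH2-:6].c1coc([C:4]#[CH:3])n1`

Ring of five atoms to keep in view: C1, N5, C6, C3, C4. The step as drawn: `CC/[CH:1]=[N+:5](/C)[CH2-:6].c1coc([C:4]#[CH:3])n1>>CC[C@@H:1]1[N:5](C)[CH2:6][CH:3]=[C:4]1c1ncco1`. The step drawn here, read from left to right, is a 1,3-dipolar cycloaddition of an azomethine ylide to an alkyne.

On the ylide, C1 carries the ethyl group and a double bond to N5. N5 carries the methyl group and the formal plus charge, and C6 is a methylene end with the formal minus charge. On the alkyne, C3 is the terminal carbon with its hydrogen, and C4 carries the oxazole ring. Two bonds form: C1-C4 joins the ethyl-bearing carbon to the oxazole-bearing carbon, and C6-C3 joins the methylene end to the terminal alkyne carbon. With both in place the ring closes through N5. C1-N5 drops to a single bond. C4-C3 is drawn as a triple bond in the alkyne and as a double bond in the product, and C6-N5 is drawn as a single bond on both sides. In the product, C1 carries the ethyl group and a hydrogen, N5 keeps its methyl group with no formal charge left, and the oxazole ring stays on C4.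

Now the energies and bond orders. What follows is electronic energy at B3LYP-D3(BJ)/def2-SVP in the gas phase, with each barrier counted from the complex of the two partners, wherever nothing else is named. Bond orders are Wiberg bond orders in the IAO basis.

Where does the transition state lie? In the calculation, the transition state is reached at 14% of the stretch of the path in which the bonds change. Take the two bonds that form, C1-C4 and C6-C3: at 14% of the stretch of the path in which the bonds change, the electronic energy at B3LYP-D3(BJ)/def2-SVP in the gas phase is 1.3 kcal/mol above the complex of the two partners, with C1-C4 at 2.73 Å (bond order 0.11), C6-C3 at 2.43 Å (0.23).

And how high is the barrier? The calculation gives a 1.3 kcal/mol barrier in electronic energy above the complex of the two partners at B3LYP-D3(BJ)/def2-SVP in the gas phase. Beside it stands a 2.5 kcal/mol barrier in electronic energy above the complex of the two partners at ωB97M-V/def2-TZVP//B3LYP-D3(BJ)/def2-SVP in the gas phase.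

How far have the bond changes come at the transition state? Judged by how far the bond changes have come at the transition state, 13% on average (under 40% early, over 60% late), the transition state is early; the per cent of the stretch says where it lies on the way, which is another measure.

Do the two new bonds change together or one after the other? Along the path C1-C4 lags behind C6-C3. Along the path the bonds change in one stage.

The atoms to watch now are C1 and C4, with C6 and C3 beside them: at 75% of the stretch of the path in which the bonds change, the electronic energy at B3LYP-D3(BJ)/def2-SVP in the gas phase is 39.8 kcal/mol below the complex of the two partners, with C1-C4 at 1.94 Å (bond order 0.71), C6-C3 at 1.56 Å (0.96). The point at 75% of that stretch is not the path's end: its energy stands 41.8 kcal/mol above the minimum at the product end of the path. The calculation puts the step at a -81.6 kcal/mol reaction energy in electronic energy between the minima at the two ends of the path at B3LYP-D3(BJ)/def2-SVP in the gas phase.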